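What sits at the reacting atoms, as drawn. In the carbonyl oxide `C[C:2](C)=[O+:1][O-:4]`, C2 carries two methyl groups and a double bond to O1; O1 in turn carries O4, with the formal plus charge on O1 and the formal minus charge on O4. In the thiol `Fc1cccc(C[SH:6])c1`, S6 carries H6 and a methylene carbon, and that methylene stands on a benzene ring with a fluorine meta to it. The product side is a single molecule, `C[C:2](C)([O:1][OH:4])[S:6]Cc1cccc(F)c1`. The step drawn here, read from left to right, is an addition of the S-H bond of a single thiol molecule across a carbonyl oxide, computed in the gas phase.

Two bonds are new on the product side: C2-S6 and O4-H6. One bond is gone: S6-H6. H6 passes from S6 to O4. C2-O1 drops to a single bond, and C2 ends up with four single bonds: to the two methyl carbons, to O1 and to S6. O4 now carries the former H6: C2 bears a hydroperoxy group. S6 has lost its hydrogen and bridges C2 and the methylene carbon as a sulfide sulfur. Both oxygens are formally uncharged in the product.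

Each reaction energy is taken between the separate, relaxed molecules of the two sides; both levels are run on one set of geometries, from B3LYP-D3(BJ)/def2-SVP; the comparison is of electronic energies in the gas phase. The reaction energy of this step is -44.2 kcal/mol at M06-2X/def2-TZVP, -43.3 kcal/mol at ωB97M-V/def2-TZVP; that is a shift of +0.9 kcal/mol. For this class (92 counted steps), shifts run from +0.7 kcal/mol to +1.2 kcal/mol in eight cases of ten, with a median of +0.9 kcal/mol; among those counted, this step lies inside that span. For a further step in this class, add 0.9 kcal/mol to its reaction energy at M06-2X/def2-TZVP to estimate the one at ωB97M-V/def2-TZVP, give or take 0.3 kcal/mol (how far that span reaches from its median); such a margin covers the move from one level to the other and says nothing of the error left at the second. On this step -44.2 kcal/mol plus 0.9 kcal/mol gives -43.3 kcal/mol, which is the value computed at ωB97M-V/def2-TZVP to the tenth; taken over unchanged, the value at M06-2X/def2-TZVP would lie 0.9 kcal/mol from the one at ωB97M-V/def2-TZVP.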